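The bonds to be made and broken carry the atom labels of `c1coc([C:3](COC/[CH:5]=[CH:1]/[CH:8]=[CH2:9])=[CH2:6])c1>>c1coc([C@@:3]23COC[C@@H:5]2[CH:1]=[CH:8][CH2:9][CH2:6]3)c1`. As drawn, from left to right, this step is an intramolecular Diels-Alder reaction. On the left stands a single open chain that holds both reacting units and a furan ring. C5, C1, C8 and C9 make up the diene, with C1-C5 and C9-C8 drawn double and C8-C1 drawn single. C9 is a terminal methylene carbon, and C5 carries one hydrogen. The other unit is the alkene C6-C3, with a terminal methylene carbon at C6. C3 bears the furan ring, attached through the ring carbon next to the furan oxygen. C3 also bears a methylene group, which leads through an ether oxygen and a further methylene group to C5. On the right stands a fused bicyclic ether. C9-C6 forms and C5-C3 forms, closing a six-membered carbocycle. No bond breaks outright: C9-C8, C1-C5 and C6-C3 each drop to a single bond, and C8-C1 rises to a double bond. The ether tether, C3 and C5 make up a five-membered ring, which shares C5-C3 with the carbocycle. C3 is bonded to four carbon atoms, among them the furan carbon. C5 is bonded to three carbon atoms and one hydrogen, and both atoms are drawn as defined stereocentres. By reaction energy is meant the difference between the reactant and the product, each at its lowest located minimum; the geometries come from B3LYP-D3(BJ)/def2-SVP and stay the same at both levels; the energies are electronic, in the gas phase. This step's reaction energy is -32.7 kcal/mol at M06-2X/def2-TZVP and -36.6 kcal/mol at ωB97M-V/def2-TZVP: the reaction energy shifts by -3.9 kcal/mol. In this class, with 360 steps counted, the median shift is -3.2 kcal/mol and eight of ten fall between -4.0 kcal/mol and -2.5 kcal/mol; this step is among those counted and lies inside that span. Given a further step of the class, take 3.2 kcal/mol off its reaction energy at M06-2X/def2-TZVP to estimate the one at ωB97M-V/def2-TZVP; 0.8 kcal/mol is the margin, as far as that span reaches from the median; such a margin covers the move from one level to the other and says nothing of the error left at the second. For this step the rule yields -32.7 kcal/mol less 3.2 kcal/mol, that is -35.9 kcal/mol; the calculation at ωB97M-V/def2-TZVP has -36.6 kcal/mol; the two values lie 0.7 kcal/mol apart, inside the margin.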